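The bonds to be made stand between labelled atoms of `CC(=O)c1cccc([C:6]#[N+:2][S-:1])c1.C[CH:3]=[CH2:4]>>CC(=O)c1cccc([C:6]2=[N:2][S:1][C@H:3](C)[CH2:4]2)c1`: C6-C4 and S1-C3 form, and no bond breaks outright.

As drawn, from left to right, this step is a 1,3-dipolar cycloaddition of a nitrile sulfide to an alkene.

Which molecule brings C6, N2 and S1? It is `CC(=O)c1cccc([C:6]#[N+:2][S-:1])c1`, a benzene ring with an acetyl group and, meta to that group, the nitrile sulfide chain. C6 is the chain's carbon and stands on the benzene ring. A triple bond joins it to N2, which carries a formal positive charge. N2 is singly bonded to S1, which carries a formal negative charge.

Which molecule brings C3 and C4? It is `[CH2:4]=[CH:3]C`, propene, whose double bond joins C3 to C4. C3 carries the methyl group and one hydrogen, and C4 is the methylene end with two hydrogens.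

What does the product look like? `CC(=O)c1cccc([C:6]2=[N:2][S:1][C@H:3](C)[CH2:4]2)c1` has a five-membered ring of C6, N2, S1, C3 and C4, closed by the two new bonds. C6-N2, triple in the reactant, is drawn double here. C4-C3 drops to a single bond. N2 and S1 carry no formal charge in the product. C3, with its methyl group and its neighbour S1, is drawn as a stereocentre of one configuration.

Every barrier here is an electronic energy at B3LYP-D3(BJ)/def2-SVP; a barrier is counted from the separated molecules; nothing was optimised in a solvent model: the gas-phase geometries are kept, and the energy in such a model is computed on them as they are. For this step the calculation gives a barrier of 4.5 kcal/mol in the gas phase and of 6.8 kcal/mol in a conductor-like polarizable continuum model of acetonitrile, a shift of +2.3 kcal/mol with the change of medium. With 570 steps of this class counted, the shift of the barrier has +2.6 kcal/mol as its median and +1.7 kcal/mol to +4.4 kcal/mol as the span of eight in ten; this step belongs to those counted and lies within that span. With a further step of the class in view, to get the barrier in the conductor-like model of acetonitrile, add 2.6 kcal/mol to the one in the gas phase, plus or minus 1.8 kcal/mol, the span's greatest distance from the median; such a margin leaves the continuum model's own error aside; with 1.8 kcal/mol of margin on 2.6 kcal/mol, eight cases of ten share the sign of the shift, while its size runs from +1.7 kcal/mol to +4.4 kcal/mol. Taking this step as the case, 4.5 kcal/mol plus 2.6 kcal/mol is 7.1 kcal/mol; the barrier computed in the conductor-like model of acetonitrile is 6.8 kcal/mol; the two lie 0.3 kcal/mol apart, inside the margin; had nothing been added, 2.3 kcal/mol would lie between the two.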